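In `CO[C:5]([CH:9]=[CH2:6])=[CH2:4].COC(=O)[C:2]#[C:1]C>>COC(=O)[C:2]1=[C:1](C)[CH2:6][CH:9]=[C:5](OC)[CH2:4]1`, a methoxy group sits on C5, right next to the methylene end C4, and C9 links C5 to the other methylene end, C6. On the alkyne, the ester group sits on C2 and a methyl group sits on C1. Reading across the arrow, C4-C2 and C6-C1 are the new bonds, and they close a six-membered ring. C9-C5 rises to a double bond. C5-C4 drops to a single bond, and C6-C9 drops to a single bond. The triple bond C1-C2 stays in the ring as a double bond.

As drawn, from left to right, this step is a Diels-Alder reaction with an alkyne as the dienophile. Turning an acyl group about its bond to the alkyne carbon can give more than one saddle point, and only one of them is given here, so its barrier is not shown to be the lowest; in a check of twelve reactions of ester and ketone alkynes (b3lyp-d3bj with def2-svp, three starts each, one group turned) two or three were found, the next about as high as the lowest on ten.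

The forecaster reasoned that the methoxy group made the four-carbon unit electron rich, with the strongest push at C4. The forecaster reasoned that the ester group made the alkyne electron poor, with the greatest demand at C1. It judged the drawn pairing of C4 with C2 to be the less well matched one, so the barrier should sit a little above what these groups would otherwise allow. The forecaster thought the methyl group on C1 would add some cost and slightly blunt the pull of the alkyne. The forecaster expected an alkyne to give a somewhat higher barrier and a much more strongly downhill reaction than an alkene, because two pi bonds would be traded for two sigma bonds. The forecaster concluded that the barrier should stay well below that of an unactivated pairing.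

How high is the climb, then? The level is ωB97M-V/def2-TZVP//B3LYP-D3(BJ)/def2-SVP in the gas phase, the energies are given in electronic energy and a barrier is counted from the separated molecules, unless something else is named. The saddle point comes out with a barrier of 23.4 kcal/mol above the separated molecules, in electronic energy at ωB97M-V/def2-TZVP//B3LYP-D3(BJ)/def2-SVP in the gas phase. The blind forecast of 21.0 kcal/mol for the barrier in electronic energy above the separated molecules at ωB97M-V/def2-TZVP//B3LYP-D3(BJ)/def2-SVP in the gas phase was 2.4 kcal/mol too low.

That figure is the bare starting point for a chemist who wants a number to plan around. The first correction gives a barrier of 24.7 kcal/mol above the separated molecules, in electronic energy with zero-point energy at ωB97M-V/def2-TZVP//B3LYP-D3(BJ)/def2-SVP in the gas phase. Next in line stands a barrier of 24.0 kcal/mol above the separated molecules, in enthalpy at ωB97M-V/def2-TZVP//B3LYP-D3(BJ)/def2-SVP in the gas phase. The quantity that goes into a rate equation is the climb to the saddle point with heat and entropy both counted in. For this step the calculation arrives at a barrier of 38.8 kcal/mol above the separated molecules, in free energy (harmonic, 1 atm) at ωB97M-V/def2-TZVP//B3LYP-D3(BJ)/def2-SVP in the gas phase. The treatment of the low modes brings a barrier of 39.0 kcal/mol above the separated molecules, in free energy (low modes after Grimme, 1 atm) at ωB97M-V/def2-TZVP//B3LYP-D3(BJ)/def2-SVP in the gas phase. The choice of standard state brings a barrier of 36.9 kcal/mol above the separated molecules, in free energy (harmonic, 1 M) at ωB97M-V/def2-TZVP//B3LYP-D3(BJ)/def2-SVP in the gas phase. Both choices at once bring a barrier of 37.1 kcal/mol above the separated molecules, in free energy (low modes after Grimme, 1 M) at ωB97M-V/def2-TZVP//B3LYP-D3(BJ)/def2-SVP in the gas phase.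

Now leave the structures alone and change the method applied to them. Keeping the structures of the saddle point and of the minima on both sides as B3LYP-D3(BJ)/def2-SVP gave them, the barrier in electronic energy above the separated molecules in the gas phase is 16.9 kcal/mol at B3LYP-D3(BJ)/def2-SVP, 22.0 kcal/mol at M06-2X/6-311+G(d,p), 23.4 kcal/mol at ωB97X-D/6-311+G(d,p) and 23.4 kcal/mol at ωB97M-V/def2-TZVP. Set against B3LYP-D3(BJ)/def2-SVP, M06-2X/6-311+G(d,p)//B3LYP-D3(BJ)/def2-SVP raises the barrier, counted from the separated molecules, by 5.1 kcal/mol; both barriers are in electronic energy in the gas phase. Set against B3LYP-D3(BJ)/def2-SVP, ωB97X-D/6-311+G(d,p)//B3LYP-D3(BJ)/def2-SVP raises the barrier, counted from the separated molecules, by 6.5 kcal/mol; both barriers are in electronic energy in the gas phase.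

Then comes the end of the path, the ring itself. The step ends with a reaction energy of -56.4 kcal/mol between the minima at the two ends of the path, in electronic energy at ωB97M-V/def2-TZVP//B3LYP-D3(BJ)/def2-SVP in the gas phase. The geometry's own method gives a reaction energy of -57.0 kcal/mol between the minima at the two ends of the path, in electronic energy at B3LYP-D3(BJ)/def2-SVP in the gas phase. The separate molecules give a reaction energy of -65.1 kcal/mol between the separate, relaxed molecules of the two sides, in electronic energy at ωB97M-V/def2-TZVP//B3LYP-D3(BJ)/def2-SVP in the gas phase. The blind forecast of -52.0 kcal/mol for the reaction energy in electronic energy between the separate, relaxed molecules of the two sides at ωB97M-V/def2-TZVP//B3LYP-D3(BJ)/def2-SVP in the gas phase was 13.1 kcal/mol too high.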